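`Br/[CH:1]=[CH:3]/[CH:9]=[CH2:7].CC(=O)[C:2](C)=[CH2:4]`

Two new bonds have to be made here, C7-C2 and C1-C4, and no bond is broken outright. The diene `Br/[CH:1]=[CH:3]/[CH:9]=[CH2:7]` carries its bromine on C1, and C7 is its free methylene end. The partner `CC(=O)[C:2](C)=[CH2:4]` offers the double bond C2-C4, where C2 bears both a methyl group and the acetyl group and C4 is a plain methylene. As the ring closes, C7-C9 drops to a single bond, C3-C1 drops to a single bond and C2-C4 drops to a single bond, while C9-C3 rises to a double bond. The result is the cyclohexene `CC(=O)[C@:2]1(C)[CH2:7][CH:9]=[CH:3][C@@H:1](Br)[CH2:4]1`, with the bromine on C1 next to the new double bond and a carbon with four carbon neighbours at C2.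

At the saddle point the reacting atoms form a ring of six, the diene is s-cis and the approach is exo. The saddle point and the minima on both sides of it were optimised at B3LYP-D3(BJ)/def2-SVP in the gas phase; every other level is a single energy evaluation on those structures.

What a synthetic chemist wants to know is plain. How high is the climb to this saddle point? And how far does that number differ when the same structures are handed to another level?

A word on bookkeeping comes before any energy: barriers are counted from the separated molecules; unless something else is named they are given in electronic energy, in the gas phase, at B3LYP-D3(BJ)/def2-SVP.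

The shifts are told ahead of the barriers themselves. Dispersion is one term that can be switched off by itself: at B3LYP-D3(BJ)/def2-SVP, in electronic energy, the D3(BJ) dispersion term lowers the barrier, counted from the separated molecules, by 11.5 kcal/mol. With the same parent functional and a different small basis set, going from B3LYP-D3(BJ)/def2-SVP to B3LYP/6-31G(d)//B3LYP-D3(BJ)/def2-SVP, in electronic energy in the gas phase, raises the barrier, counted from the separated molecules, by 10.9 kcal/mol (this shift includes the effect of dropping the dispersion correction). Keeping the dispersion term and changing only the basis set, going from B3LYP-D3(BJ)/def2-SVP to B3LYP-D3(BJ)/def2-TZVP//B3LYP-D3(BJ)/def2-SVP, in electronic energy in the gas phase, raises the barrier, counted from the separated molecules, by 3.8 kcal/mol. Next in line, going from B3LYP-D3(BJ)/def2-SVP to M06-2X/6-31G(d)//B3LYP-D3(BJ)/def2-SVP, in electronic energy in the gas phase, raises the barrier, counted from the separated molecules, by 2.5 kcal/mol. For the remaining level, going from B3LYP-D3(BJ)/def2-SVP to ωB97X-D/def2-TZVP//B3LYP-D3(BJ)/def2-SVP, in electronic energy in the gas phase, raises the barrier, counted from the separated molecules, by 7.7 kcal/mol.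

Now the heights themselves, level by level: the barrier in electronic energy above the separated molecules in the gas phase, always with the saddle point and the minima on both sides as optimised at B3LYP-D3(BJ)/def2-SVP, comes to 12.9 kcal/mol at B3LYP-D3(BJ)/def2-SVP, 23.8 kcal/mol at B3LYP/6-31G(d), 24.4 kcal/mol at B3LYP/def2-SVP, 16.6 kcal/mol at B3LYP-D3(BJ)/def2-TZVP, 15.4 kcal/mol at M06-2X/6-31G(d) and 20.6 kcal/mol at ωB97X-D/def2-TZVP.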